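Start with what is drawn, and trust nothing else yet. In `Br[c:3]1[cH:1][cH:5][cH:8]o1`, C3 bears the bromine and stands next to the ring oxygen; C8, on the other side of that oxygen, bears a hydrogen. In `[CH2:2]=[C:7](F)C=O`, C7 bears the fluorine and the aldehyde group, and C2 is a methylene end.

What has to happen? C3 and C8 must each take a new bond to one of C2 and C7. C1-C5 gains double-bond character, while C3-C1, C5-C8 and the alkene bond between C2 and C7 each drop to a single bond. The reacting atoms form a ring of six atoms at the transition state.

Where, then, is the fork? In the meta paths C3-C2 and C8-C7 form; in the ortho paths C3-C7 and C8-C2 form. Each pairing comes as endo and as exo, which gives four paths. The exo meta path ends in `O=C[C@@]1(F)C[C@]2(Br)C=C[C@H]1O2`, the endo meta path in `O=C[C@@]1(F)C[C@@]2(Br)C=C[C@@H]1O2`, the endo ortho path in `O=C[C@]1(F)C[C@@H]2C=C[C@@]1(Br)O2` and the exo ortho path in `O=C[C@]1(F)C[C@H]2C=C[C@]1(Br)O2`.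

What could be foreseen from the structures alone? The forecaster reasoned that the bromine on C3 would polarize the ring and leave C8 with the largest share of reactive density. It expected that C2 would be the most electrophilic site as the unsubstituted end of the acceptor. The forecaster judged that joining C8 to C2 would be the well-matched pairing and that the meta pairing would lose this advantage. The forecaster expected that both meta paths would have barriers above both ortho paths. It reasoned that the endo arrangement would bring the aldehyde group over the developing diene system and lower the barrier a little. The forecaster expected that endo would come below exo within each pairing.

Barriers are counted from the separated molecules; unless something else is named they are given in electronic energy, in the gas phase, at ωB97M-V/def2-TZVP//B3LYP-D3(BJ)/def2-SVP. On the sequence of the four paths, the blind forecast that the barriers would rise in the order the endo ortho path, the exo ortho path, the endo meta path and the exo meta path stays open: the calculation does not settle it: in rising order of the barrier in electronic energy above the separated molecules at ωB97M-V/def2-TZVP//B3LYP-D3(BJ)/def2-SVP in the gas phase: the exo meta path, 18.8 kcal/mol, and the endo meta path, 19.2 kcal/mol, and the endo ortho path, 19.2 kcal/mol, and the exo ortho path, 19.8 kcal/mol, about the same.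

What do the saddle points themselves look like? The exo meta path shows lengths of 1.92 Å for C3-C2 and 2.45 Å for C8-C7 at the transition state of the exo meta path. The endo meta path shows lengths of 1.92 Å for C3-C2 and 2.42 Å for C8-C7 at the transition state of the endo meta path. The endo ortho path shows lengths of 2.58 Å for C3-C7 and 1.86 Å for C8-C2 at the transition state of the endo ortho path. The exo ortho path shows lengths of 2.62 Å for C3-C7 and 1.86 Å for C8-C2 at the transition state of the exo ortho path.

Distances alone can mislead, so how far have the bonds of each pair come? Bond orders are Wiberg bond orders in the IAO basis, at B3LYP-D3(BJ)/def2-SVP. At the transition state of the exo meta path, C8-C7 is less advanced than C3-C2, and on average the two forming bonds stand at 42% of their change in bond order at the transition state of the exo meta path. Turning to the endo meta path, C3-C2 is further along than C8-C7 at the transition state of the endo meta path, and on average the two forming bonds stand at 42% of their change in bond order at the transition state of the endo meta path. In the ortho pairing, at the transition state of the endo ortho path, C3-C7 is less advanced than C8-C2, and on average the two forming bonds stand at 41% of their change in bond order at the transition state of the endo ortho path. The exo partner of that path gives the same kind of answer: at the transition state of the exo ortho path, C8-C2 is further along than C3-C7, and on average the two forming bonds stand at 41% of their change in bond order at the transition state of the exo ortho path.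

Can the two meta paths be told apart? The barrier in electronic energy above the separated molecules at ωB97M-V/def2-TZVP//B3LYP-D3(BJ)/def2-SVP in the gas phase of the exo meta path and that of the endo meta path lie 0.4 kcal/mol apart, which counts as about the same. The exo meta path and the endo meta path lie too close to name a winner. Over all four paths the calculation comes to a range of 1.0 kcal/mol between the lowest and the highest value of the barrier in electronic energy above the separated molecules at ωB97M-V/def2-TZVP//B3LYP-D3(BJ)/def2-SVP in the gas phase in the series.

What separates the transition states, if anything does? One measure is how evenly the two bonds of a pair form: in rising order of the synchronicity at the transition state: the endo ortho path, 0.50, and the exo ortho path, 0.51, about the same; the exo meta path, 0.64, and the endo meta path, 0.65, about the same. And where on the way do these saddle points lie? The transition state is central in all four paths.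

What about the products? In rising order of the reaction energy in electronic energy between the separate, relaxed molecules of the two sides at ωB97M-V/def2-TZVP//B3LYP-D3(BJ)/def2-SVP in the gas phase: the exo meta path, -16.4 kcal/mol, and the endo meta path, -16.3 kcal/mol, and the exo ortho path, -16.1 kcal/mol, and the endo ortho path, -15.7 kcal/mol, about the same.

One check remains: what do the same saddle points give at the level of the geometries? For the first of the four the calculation has a barrier of 13.8 kcal/mol in electronic energy above the separated molecules at B3LYP-D3(BJ)/def2-SVP in the gas phase on the exo meta path. Next comes a barrier of 14.7 kcal/mol in electronic energy above the separated molecules at B3LYP-D3(BJ)/def2-SVP in the gas phase on the endo meta path. Then comes a barrier of 13.1 kcal/mol in electronic energy above the separated molecules at B3LYP-D3(BJ)/def2-SVP in the gas phase on the endo ortho path. And there is a barrier of 13.3 kcal/mol in electronic energy above the separated molecules at B3LYP-D3(BJ)/def2-SVP in the gas phase on the exo ortho path.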